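Which bonds have to be made and broken in `O=[N+]([O-])c1ccc(/[CH:3]=[CH:9]/[CH2:1][SiH3:7])cc1>>O=[N+]([O-])c1ccc([C@H:3]([CH:9]=[CH2:1])[SiH3:7])cc1`? Si7-C3 forms and Si7-C1 breaks. The new bond joins the silicon to C3, and the bond that is lost ties the silicon to C1. Between these two carbons stands C9, and the two carbon-carbon bonds on either side of it change their character: C1-C9 rises to a double bond, and C9-C3 drops to a single bond.

What is the starting molecule? The reactant `O=[N+]([O-])c1ccc(/[CH:3]=[CH:9]/[CH2:1][SiH3:7])cc1` holds a chain of three carbons, C3, C9 and C1, with its double bond between C3 and C9. C1 is a methylene carbon that carries two hydrogens and the silyl group, whose silicon, Si7, carries three hydrogens. C3 carries one hydrogen and is bonded to a benzene ring. The nitro group stands on the ring carbon opposite that attachment.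

What does the product look like? The product `[CH2:1]=[CH:9][C@H:3]([SiH3:7])c1ccc([N+](=O)[O-])cc1` is an isomer of the reactant. Its C3 carries four different groups: one hydrogen, the silyl group, the nitro-bearing ring and C9. C3 is therefore a stereocentre, and it is drawn with one definite configuration. C9 and C1 now make up a vinyl group, with C1 as its methylene end.

As drawn, from left to right, this step is a 1,3-silyl shift of an allylsilane.

What happens at each reacting atom? At C1 the silicon departs, and the carbon keeps its two hydrogens. At C9 the one hydrogen stays in place, and this carbon remains bonded to both C1 and C3. At C3 the silicon arrives, and the carbon keeps its hydrogen and its bond to the ring.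

What stays untouched? Si7 has its three hydrogens on both sides of the arrow, so the silyl group travels as a unit. The benzene ring and the nitro group are also drawn alike on both sides, and none of their bonds is among those that change.

A bond's progress is the share made of its change in Wiberg bond order from end to end of the path; the energies, electronic, in the gas phase, at B3LYP-D3(BJ)/def2-SVP, count from the minimum at the reactant end of the path.

46.6 kcal/mol is the barrier, +6.7 kcal/mol the reaction energy.

The saddle point in numbers: Si7-C3 2.36 Å (bond order 0.23) and Si7-C1 2.44 Å (bond order 0.20).

At the saddle point the two forming and breaking bonds have come 53% of their way on the mean; its class, 45 steps computed alike, has a median of 52%, with eight of ten from 50% to 54%: this step lies at the upper edge of that span, within a point of its end.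

Of these steps the half with a reaction energy of +4.2 kcal/mol or under has its saddle points at a median of 51%, the other half at 53%: in this class the bonds have come less far at the saddle points of the less uphill steps; this step is of the more uphill half.

Beside two other classes computed alike, from the most downhill on, each with its median reaction energy and the median of how far the bonds have come at its saddle points: a 1,3-dipolar cycloaddition of a nitrile imine to an alkyne, 151 steps: -107.7 kcal/mol, 15%; a cycloreversion of a primary ozonide to a carbonyl oxide and a carbonyl compound, 32 steps: -10.1 kcal/mol, 54%; this step's class, 45 steps: +4.2 kcal/mol, 52%.

Over the steps of this step's class the bond in Si7-C3's place is the further along at the saddle point in 0 of every 100, the one in Si7-C1's place in 100; in 0 the two are level or no call can be made; in this step Si7-C1 is the further along.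

A next step of this step's class has 2 points to allow for around the class's median: eight of ten or more of its steps keep within that; less far the less uphill that next step is.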